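Which end of the new ring closes further at the saddle point, the oxygen end or the nitrogen end? I start from the drawing: `[N-:2]=[N+:1]=[O:9].C/[CH:4]=[CH:7]\OC(F)(F)F>>C[C@@H:4]1[N:2]=[N:1][O:9][C@@H:7]1OC(F)(F)F`. The step drawn here, read from left to right, is a 1,3-dipolar cycloaddition of nitrous oxide to an alkene. Partner A is `[N-:2]=[N+:1]=[O:9]`, which bears N1, N2 and O9, and partner B is `C/[CH:4]=[CH:7]\OC(F)(F)F`, which bears C4 and C7.

I read the left side first. Partner A is a chain of three atoms, with N2 bonded to N1 and N1 bonded to O9. N2 carries the formal negative charge and N1 the formal positive charge. Partner B has one carbon-carbon double bond, C7-C4. C4 bears a methyl group. C7 bears a trifluoromethoxy group through its oxygen.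

Now the right side. I count a ring of five atoms: C4, N2, N1, O9 and C7. So O9-C7 forms and N2-C4 forms. Two bonds form, and nothing is drawn as breaking. O9-N1 drops to a single bond. C7-C4 drops to a single bond. N2-N1 is drawn double on both sides.

Three things are open. Do the new bonds form in one passage, or is there an intermediate? Which partner gives electrons? How high is the climb?

I take the passage first. The path has a single stage. So I go straight to the saddle point. It has a single imaginary frequency of 462i cm-1, and the optimised structure shows lengths of 2.12 Å for O9-C7 and 1.98 Å for N2-C4 at the transition state.

Lengths alone leave me short of a measure of progress, so I fix one. By bond order is meant the Wiberg bond order in the IAO basis, by charge the IAO charge. The new bonds show a bond order of 0.30 for O9-C7 at the transition state and a bond order of 0.45 for N2-C4. The old bonds carry a bond order of 1.38 for O9-N1, a bond order of 1.42 for C7-C4 and a bond order of 2.08 for N2-N1.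

How far has each new bond come? O9-C7 has made 30% of its change in bond order, and N2-C4 has made 47% of its change in bond order. At the transition state, N2-C4 is further along than O9-C7. That settles my opening question. Now the order of events. Along the path O9-C7 lags behind N2-C4. And the position of the saddle point on the path? On average the two forming bonds stand at 39% of their change in bond order at the transition state, and this is an early transition state.

Next, the electrons. Which way does charge move? Partner B has given up 0.19 e of charge at the transition state, and partner A has taken up 0.19 e of charge at the transition state. Which pairing of frontier orbitals has the narrower gap? The gap from the HOMO of partner A to the LUMO of partner B at B3LYP-D3(BJ)/def2-SVP, 9.5 eV, is larger than the gap from the HOMO of partner B to the LUMO of partner A at B3LYP-D3(BJ)/def2-SVP, 6.5 eV.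

Only the energies remain. Energies are given in free energy (low modes after Grimme, 1 atm) at B3LYP-D3(BJ)/def2-SVP in the gas phase and a barrier is counted from the separated molecules, unless something else is named. How high is the climb? In the calculation, level after level on the same structures (the saddle point and the minima on both sides, from B3LYP-D3(BJ)/def2-SVP), the barrier in free energy (low modes after Grimme, 1 atm) above the separated molecules in the gas phase reads 37.2 kcal/mol at B3LYP-D3(BJ)/def2-SVP, 42.2 kcal/mol at M06-2X/6-311+G(d,p), 39.7 kcal/mol at M06-2X/6-31G(d) and 40.3 kcal/mol at PBE0-D3(BJ)/def2-TZVP. Where does the step end? For the step as a whole, the calculation has a reaction energy that comes to 4.0 kcal/mol between the separate, relaxed molecules of the two sides, in free energy (low modes after Grimme, 1 atm) at B3LYP-D3(BJ)/def2-SVP in the gas phase.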